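Seeing the two structures side by side, the forecaster thought at once of a nitrogen atom walking across a carbon chain. Let us draw what it saw. On the left of the board we have `C/[CH:2]=[C:4](/C)[C:9](=[O:1])[NH:6]C`, and on the right `C[CH:2]([C:4](C)=[C:9]=[O:1])[NH:6]C`. In the starting amide N6 is bonded to the carbonyl carbon C9, C9 is bonded to C4, and C4 carries a double bond to C2. In the product N6 sits on C2. So C2-N6 forms and N6-C9 breaks. The double bond drawn at C2-C4 drops to a single bond, and C4-C9 rises to a double bond. The atoms C2, C4, C9 and N6 close a ring of four at the transition state, and there is no second molecule on the board to lend a hand.

What would one make of that with no computer at hand? The forecaster reasoned that a thermal shift of this kind through a four-membered array should be geometrically awkward and electronically disfavoured. It reasoned that the step would also have to pay for the loss of the amide conjugation. On both counts it expected a very costly climb. The forecaster judged the conjugated amide to be a very stable arrangement, and it judged the product to be a reactive, high-lying species. The forecaster concluded that the transition state should therefore come late on the path and should look like the product side. For the two partial bonds it expected C2-N6 to be fairly short already, and it expected N6-C9 to be considerably stretched. The forming contact should, in the forecaster's view, be the shorter of the two.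

Now we turn to the saddle point itself, geometry to begin with. The calculation gives 1.99 Å for C2-N6 and 1.53 Å for N6-C9 at the transition state. The forecaster's guess that C2-N6 would be the shorter of these distances does not hold. For reference we write the end points beside them: the calculation gives an N6-C9 distance of 1.37 Å at the reactant end of the path and a C2-N6 distance of 1.46 Å at the product end of the path. The stationary point carries a single imaginary frequency of 614i cm-1, and in that motion C2-N6 makes up 96% of the stretching of the two forming and breaking bonds in the imaginary mode.

How far have the bonds changed at this point? We need a convention on the board for that: by bond order is meant the Wiberg bond order in the IAO basis, by charge the IAO charge, at B3LYP-D3(BJ)/def2-SVP. With it, the calculation gives a C2-N6 bond order of 0.49 at the transition state and an N6-C9 bond order of 0.84. Expressed as progress, C2-N6 has made 48% of its change in bond order, while N6-C9 has made 31% of its change in bond order. The carbon skeleton has its own entries, and the calculation gives a C2-C4 bond order of 1.27 and a C4-C9 bond order of 1.31. For the pair that forms and breaks, on average the two forming and breaking bonds stand at 40% of their change in bond order. As for the course of the whole event, the path runs in one stage.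

Then the energy. We write our convention on the board: the level is M06-2X/def2-TZVP//B3LYP-D3(BJ)/def2-SVP in the gas phase and the energies are given in electronic energy, unless something else is named; a barrier is counted from the minimum at the reactant end of the path. The calculation gives a barrier of 61.4 kcal/mol in electronic energy above the minimum at the reactant end of the path at M06-2X/def2-TZVP//B3LYP-D3(BJ)/def2-SVP in the gas phase. For the two ends of the path it gives a reaction energy of 21.7 kcal/mol in electronic energy between the minima at the two ends of the path at M06-2X/def2-TZVP//B3LYP-D3(BJ)/def2-SVP in the gas phase.

We can now go down the forecaster's list, item by item. On the height of the climb, the blind forecast of 63.0 kcal/mol for the barrier in electronic energy above the minimum at the reactant end of the path at M06-2X/def2-TZVP//B3LYP-D3(BJ)/def2-SVP in the gas phase came out 1.6 kcal/mol too high, which counts as a hit. On the new bond to nitrogen, the blind forecast of 1.88 Å for C2-N6 at the transition state came out 0.11 Å too short, which counts as a hit. On the old bond to the carbonyl carbon, the forecast of 2.05 Å for N6-C9 came out 0.52 Å too long. On where the saddle point sits along the path, the blind forecast that the transition state would be late does not hold: the transition state is early.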